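`C[C:4]([CH3:7])=[C:9](C)[CH-:8][N+:2]#[C:3]C#N>>C[C:4](=[CH2:7])/[C:9](C)=[CH:8]\[N:2]=[CH:3]\C#N`

`C[C:4]([CH3:7])=[C:9](C)[CH-:8][N+:2]#[C:3]c1c(F)c(F)c(F)c(F)c1F>>C[C:4](=[CH2:7])/[C:9](C)=[CH:8]\[N:2]=[CH:3]\c1c(F)c(F)c(F)c(F)c1F`

As drawn, from left to right, either reaction is a [1,6] shift of hydrogen from a methyl group, cis to the dipole on the far carbon of the vinyl group, to the nitrile carbon of a C-vinyl nitrile ylide, giving a 2-azatriene.

Common to the cyano member and the pentafluorophenyl member is the reacting framework, an open chain that runs from C7 to C3. C7 is a methyl carbon on C4, and C4 carries a second methyl group as well. C4 is double-bonded to C9, which bears one methyl group of its own and is joined to C8. C8 carries one hydrogen and a formal negative charge. It is bonded to N2, which carries a formal positive charge and a triple bond to C3.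

The drawn change at hydrogen is the same in both reactions: H7-C3 forms and H7-C7 breaks. In the same step, C7-C4 rises to a double bond, C4-C9 drops to a single bond and C9-C8 rises to a double bond. The triple bond at the nitrile carbon is drawn as a double bond in the products, and the formal charges are gone.

The one group that is changed stands on C3, an atom that gains a bond in the reaction. In the cyano member it is a cyano group. In the pentafluorophenyl member it is a six-membered ring attached through one ring carbon, with fluorine on each of the other five.

The products are two azatrienes, uncharged open chains in which C7 is a terminal methylene carbon and C3 carries the former H7 beside the changed group.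

A barrier means, for both members, the height above the reactant at its lowest located minimum; the geometries come from the gas phase for both media; the numbers compared are electronic energies at B3LYP-D3(BJ)/def2-SVP; which barrier is the lower is said only for gaps over 1.0 kcal/mol.

For the cyano member the barrier in the gas phase is 13.9 kcal/mol, for the pentafluorophenyl member it is 10.8 kcal/mol; the gap is 3.1 kcal/mol, and the lower barrier is the pentafluorophenyl member's.

In a conductor-like polarizable continuum model of toluene one finds a barrier of 14.7 kcal/mol for the cyano member and of 11.1 kcal/mol for the pentafluorophenyl member: the pentafluorophenyl member has the lower barrier, by 3.6 kcal/mol.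

Between the gas phase and the conductor-like model of toluene the two barriers move by +0.8 kcal/mol (the cyano member) and +0.3 kcal/mol (the pentafluorophenyl member); the pentafluorophenyl member's barrier less the cyano member's makes a gap of -3.1 kcal/mol before the change and of -3.6 kcal/mol after, a move of 0.5 kcal/mol.

For the 123 pairs counted in this class, which 113 reactions make up, the sizes of the moves have these medians: 0.6 kcal/mol for a barrier, 0.1 kcal/mol for a gap; for eight of ten gaps the move is 0.3 kcal/mol or less; of the 40 pairs whose gap is called in the gas phase, the order in the conductor-like model of toluene is the same in 35, the reverse in none and too close to call in 5; this pair is among those counted.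

As for a further pair of this class, the gap in the gas phase stands for the gap in the conductor-like model of toluene, give or take 0.3 kcal/mol in eight cases of ten; against a gap's 0.1 kcal/mol, a barrier's own median move is 0.6 kcal/mol: twice as much or more; how true the continuum model is lies outside these numbers.

This pair's gap moves by 0.5 kcal/mol, beyond the allowance of 0.3 kcal/mol; the order of the two holds, with the pentafluorophenyl member the lower in the gas phase as in the conductor-like model of toluene.

How often such an estimate holds was counted on some computed cases of the class; for further cases it may hold less often.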